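`CC(=O)[N-:9]/[N+:4](C)=[N:1]/C(F)F.Cl[C:7]#[CH:2]>>CC(=O)[N:9]1[N:4](C)[N:1](C(F)F)[C:7](Cl)=[CH:2]1`

`CC(=O)[N-:9]/[N+:4](C)=[N:1]/C1CC1.Cl[C:7]#[CH:2]>>CC(=O)[N:9]1[N:4](C)[N:1](C2CC2)[C:7](Cl)=[CH:2]1`

The pair shown is made of two reactions of a single class: from left to right as drawn, a 1,3-dipolar cycloaddition of an azimine to an alkyne each time.

The difluoromethyl member and the cyclopropyl member use the same alkyne, with chlorine on C7 and hydrogen on C2, and the same chain of three nitrogens, N9, N4 and N1, with an acetyl group on N9 and a methyl group on N4. On the left-hand side of each reaction stand these two separate molecules, the chain carrying a negative charge on N9, a positive charge on N4 and a double bond between N4 and N1. On the right-hand side stands one neutral molecule, a five-membered ring of N9, N4, N1, C7 and C2. The right-hand side has two bonds that the left-hand side lacks: N1-C7 and N9-C2 form. No bond is gone altogether. N1-N4 drops to a single bond, and C7-C2, triple on the left, is a double bond on the right. The one group that is changed sits on N1: a difluoromethyl group in the difluoromethyl member, a cyclopropyl group in the cyclopropyl member. N1 is an atom whose bonds change, so the group stands directly on such an atom on both sides: at the end of the open chain on the left, and on the ring on the right, with N1 between N4 and C7.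

Gas phase and electronic energy are common to the four reaction energies; a reaction energy is, for both members, the difference between the separate, relaxed molecules of the two sides, left-hand side subtracted from right-hand side; which member has the lower, that is the more negative, reaction energy is said only for differences above 1.0 kcal/mol; at neither level is a structure relaxed again: reactants and products stand as optimised at B3LYP-D3(BJ)/def2-SVP.

For the reaction energy at B3LYP/def2-SVP the calculation returns -63.5 kcal/mol for the difluoromethyl member and -61.8 kcal/mol for the cyclopropyl member; the difference comes to 1.7 kcal/mol, and the lower value belongs to the difluoromethyl member.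

Taken at B3LYP-D3(BJ)/def2-SVP, the reaction energy is -71.0 kcal/mol in the difluoromethyl member's case and -70.2 kcal/mol in the cyclopropyl member's; neither is named as the lower, since 0.8 kcal/mol is too close to call.

Subtracting the difluoromethyl member's reaction energy from the cyclopropyl member's gives the energy of a formal exchange: the cyclopropyl member's reaction forwards, the difluoromethyl member's backwards.

From B3LYP/def2-SVP to B3LYP-D3(BJ)/def2-SVP, -7.5 kcal/mol is the shift of the difluoromethyl member's reaction energy and -8.4 kcal/mol that of the cyclopropyl member's; the difference between the two changes by 0.9 kcal/mol, from +1.7 kcal/mol to +0.8 kcal/mol.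

Within the class (570 counted pairs from 377 reactions), a reaction energy shifts by 8.0 kcal/mol in the median, a difference by 0.4 kcal/mol (sizes only); eight in ten differences change by 0.9 kcal/mol at most; 460 pairs can be ranked at B3LYP/def2-SVP, and at B3LYP-D3(BJ)/def2-SVP the ranking is unchanged in 424, reversed in none and lost, as too close, in 36; this pair was itself counted.

On a further pair from this class, no correction is applied: the difference at B3LYP/def2-SVP is taken over at B3LYP-D3(BJ)/def2-SVP, and eight times out of ten that misses by 0.9 kcal/mol or less; the ranking is kept in 424 of 460 ranked pairs; single reaction energies are shifted at least twice as much, 8.0 kcal/mol against 0.4 kcal/mol in the median; what is measured is the change of level, not the error of either level.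

For this pair the rule is off by 0.9 kcal/mol, a miss within the 0.9 kcal/mol that covers eight pairs in ten; and a ranking is possible at B3LYP/def2-SVP (the difluoromethyl member lower) but not at B3LYP-D3(BJ)/def2-SVP.

How often such an estimate holds was counted on some computed cases of the class; for further cases it may hold less often.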